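`Cl[C:3](CCCC/[CH:4]=[CH:8]/[CH:1]=[CH2:2])=[CH2:5]`

Two bonds have to be made in this step, C2-C5 and C4-C3, and you can read them off the drawing: `Cl[C:3](CCCC/[CH:4]=[CH:8]/[CH:1]=[CH2:2])=[CH2:5]>>Cl[C@@:3]12CCCC[C@H:4]1[CH:8]=[CH:1][CH2:2][CH2:5]2`. Does any pair of atoms come apart? None does. C5-C3 drops to a single bond, C8-C4 drops to a single bond and C2-C1 drops to a single bond, while C1-C8 rises to a double bond. As drawn, from left to right, this step is an intramolecular Diels-Alder reaction.

What do you have in front of you? C3 carries the chlorine, and four methylene groups tie C3 to C4 along the chain. The product has two six-membered rings that share one bond.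

The saddle point and the minima on both sides were optimised at B3LYP-D3(BJ)/def2-SVP in gas phase, and at that saddle point the ring fusion is trans. Every other level you meet today is a single point on those same structures. So two questions are open. How high is the barrier at each level, and how far does the number differ from one level to the next?

One convention before any energy: the level is B3LYP-D3(BJ)/def2-SVP in the gas phase, the energies are given in electronic energy and a barrier is counted from the reactant at its lowest located minimum, unless something else is named. The calculation finds a barrier that comes to 21.8 kcal/mol above the reactant at its lowest located minimum, in electronic energy at B3LYP-D3(BJ)/def2-SVP in the gas phase. Carry the step through to the product and you have a -42.6 kcal/mol reaction energy between the reactant and the product, each at its lowest located minimum, in electronic energy at B3LYP-D3(BJ)/def2-SVP in the gas phase.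

Now keep the same functional and change the basis set. That gives a barrier that comes to 25.6 kcal/mol above the reactant at its lowest located minimum, in electronic energy at B3LYP-D3(BJ)/def2-TZVP//B3LYP-D3(BJ)/def2-SVP in the gas phase. On the product side stands a -34.5 kcal/mol reaction energy between the reactant and the product, each at its lowest located minimum, in electronic energy at B3LYP-D3(BJ)/def2-TZVP//B3LYP-D3(BJ)/def2-SVP in the gas phase. What is the shift? Going from B3LYP-D3(BJ)/def2-SVP to B3LYP-D3(BJ)/def2-TZVP//B3LYP-D3(BJ)/def2-SVP, in electronic energy in the gas phase, raises the barrier, counted from the reactant at its lowest located minimum, by 3.8 kcal/mol.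

One more level from this family, and you read a barrier that comes to 30.3 kcal/mol above the reactant at its lowest located minimum, in electronic energy at B3LYP/6-31G(d)//B3LYP-D3(BJ)/def2-SVP in the gas phase. The step as a whole comes with a -34.6 kcal/mol reaction energy between the reactant and the product, each at its lowest located minimum, in electronic energy at B3LYP/6-31G(d)//B3LYP-D3(BJ)/def2-SVP in the gas phase. How far is that from where we began? Going from B3LYP-D3(BJ)/def2-SVP to B3LYP/6-31G(d)//B3LYP-D3(BJ)/def2-SVP, in electronic energy in the gas phase, raises the barrier, counted from the reactant at its lowest located minimum, by 8.5 kcal/mol.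

Now turn to a different functional, with two basis sets in turn. The calculation reaches a barrier that comes to 28.2 kcal/mol above the reactant at its lowest located minimum, in electronic energy at ωB97X-D/6-311+G(d,p)//B3LYP-D3(BJ)/def2-SVP in the gas phase. For the whole step you get a -44.1 kcal/mol reaction energy between the reactant and the product, each at its lowest located minimum, in electronic energy at ωB97X-D/6-311+G(d,p)//B3LYP-D3(BJ)/def2-SVP in the gas phase. And the shift here? Going from B3LYP-D3(BJ)/def2-SVP to ωB97X-D/6-311+G(d,p)//B3LYP-D3(BJ)/def2-SVP, in electronic energy in the gas phase, raises the barrier, counted from the reactant at its lowest located minimum, by 6.4 kcal/mol.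

Swap the basis set and the saddle point stands at a barrier that comes to 29.8 kcal/mol above the reactant at its lowest located minimum, in electronic energy at ωB97X-D/def2-TZVP//B3LYP-D3(BJ)/def2-SVP in the gas phase. The product end now shows a -41.7 kcal/mol reaction energy between the reactant and the product, each at its lowest located minimum, in electronic energy at ωB97X-D/def2-TZVP//B3LYP-D3(BJ)/def2-SVP in the gas phase. Once more, the shift: going from B3LYP-D3(BJ)/def2-SVP to ωB97X-D/def2-TZVP//B3LYP-D3(BJ)/def2-SVP, in electronic energy in the gas phase, raises the barrier, counted from the reactant at its lowest located minimum, by 8.0 kcal/mol.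

One level remains, with a functional of its own. There you find a barrier that comes to 28.1 kcal/mol above the reactant at its lowest located minimum, in electronic energy at ωB97M-V/def2-TZVP//B3LYP-D3(BJ)/def2-SVP in the gas phase. Its figure for the whole step is a -44.1 kcal/mol reaction energy between the reactant and the product, each at its lowest located minimum, in electronic energy at ωB97M-V/def2-TZVP//B3LYP-D3(BJ)/def2-SVP in the gas phase. And the last shift? Going from B3LYP-D3(BJ)/def2-SVP to ωB97M-V/def2-TZVP//B3LYP-D3(BJ)/def2-SVP, in electronic energy in the gas phase, raises the barrier, counted from the reactant at its lowest located minimum, by 6.3 kcal/mol.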